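Two bonds have to be made and two broken in `[BH3-:7][NH3+:5].C1CC1[C:3](C1CC1)=[O:6]>>[BH2:7][NH2:5].C1CC1[CH:3](C1CC1)[OH:6]`: H5-O6 and H7-C3 form, and H5-N5 and B7-H7 break. As drawn, from left to right, this step is a transfer of two hydrogens from an amine borane to a carbonyl group. The amine borane `[BH3-:7][NH3+:5]` is one boron-nitrogen unit: B7 bears H7, two further hydrogens and a formal negative charge, N5 bears H5, two further hydrogens and a formal positive charge, and a single bond joins B7 to N5. The carbonyl partner `[O:6]=[C:3](C1CC1)C1CC1` is a ketone, in which C3 is double-bonded to O6 and carries two cyclopropyl groups, each a three-membered carbon ring. The hydrogen on boron, H7, is the one that ends up on the carbonyl carbon, and the hydrogen on nitrogen, H5, is the one that ends up on the carbonyl oxygen. In `[BH2:7][NH2:5]`, B7 and N5 each bear two hydrogens and both atoms are formally neutral. In the alcohol `[OH:6][CH:3](C1CC1)C1CC1`, C3-O6 drops to a single bond, C3 bears the former H7 as its new substituent, and O6 bears the former H5. Counted from the separated molecules: electronic energies, gas phase, geometries from B3LYP-D3(BJ)/def2-SVP throughout. This step's barrier reads 3.4 kcal/mol at B3LYP-D3(BJ)/def2-SVP and 7.7 kcal/mol at B3LYP-D3(BJ)/def2-TZVP, a move by +4.3 kcal/mol. Its class, 53 steps computed alike, has a median of +3.6 kcal/mol for that change, with eight of ten from +3.1 kcal/mol to +4.4 kcal/mol: this step lies inside that span. For a next step of this class computed alike, add the class's median to its barrier at B3LYP-D3(BJ)/def2-SVP and allow 0.8 kcal/mol either way for the barrier at B3LYP-D3(BJ)/def2-TZVP: of the steps counted, eight of ten or more bear that out. With nothing added this step's barriers at B3LYP-D3(BJ)/def2-SVP and at B3LYP-D3(BJ)/def2-TZVP lie 4.3 kcal/mol apart; once the median is added the distance is 0.7 kcal/mol (the sum: 7.0 kcal/mol): within the allowance. This step is itself among the 53 steps counted.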